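The 4-(methoxycarbonyl)phenyl member: `[CH:4]#[N+:1][CH2-:7].COC(=O)c1ccc([C:9]#[CH:6])cc1>>COC(=O)c1ccc([C:9]2=[CH:6][CH:4]=[N:1][CH2:7]2)cc1`. The dimethoxymethyl member: `[CH:4]#[N+:1][CH2-:7].COC(OC)[C:9]#[CH:6]>>COC(OC)[C:9]1=[CH:6][CH:4]=[N:1][CH2:7]1`. The pair shown is made of two reactions of a single class: from left to right as drawn, a 1,3-dipolar cycloaddition of a nitrile ylide to an alkyne each time.

Both members start from the same nitrile ylide, `[CH:4]#[N+:1][CH2-:7]`. It is a chain of three heavy atoms: C4 carries one hydrogen and a triple bond to N1, N1 carries a formal plus charge, and C7 is a methylene end with a formal minus charge. The second molecule on the left-hand side is a terminal alkyne in each member, with a hydrogen on C6 and the varied group on C9.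

The right-hand side of each reaction is one neutral molecule, built around a five-membered ring that runs C9, C6, C4, N1, C7 and back to C9. Two bonds are new: C4-C6 forms, and C7-C9 forms and closes the ring. No link between two atoms is lost outright. C6-C9 drops from a triple to a double bond, and the triple bond between carbon and nitrogen in the ylide is a double bond in the ring. The formal charges of the ylide are gone.

The one change from member to member is the group on C9. In the 4-(methoxycarbonyl)phenyl member, a benzene ring is joined to C9 through one ring carbon, and the ester group stands on the ring carbon opposite, away from the atoms whose bonds change. In the dimethoxymethyl member, a single carbon is joined to C9, and it bears one hydrogen and two methoxy groups. On both sides of each reaction the group sits directly on C9, which on the right-hand side is a ring atom between C6 and C7.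

Two reaction energies within 1.0 kcal/mol of each other are too close to call; otherwise the more negative one is named as the lower; what is compared throughout is the electronic reaction energy at B3LYP-D3(BJ)/def2-SVP; the four numbers rest on the structures optimised in the gas phase; both reaction energies are defined alike: the difference between the separate, relaxed molecules of the two sides, with the left-hand side subtracted. In the gas phase, -93.7 kcal/mol is computed as the reaction energy of the 4-(methoxycarbonyl)phenyl member, -96.6 kcal/mol as that of the dimethoxymethyl member; the dimethoxymethyl member's reaction energy is the lower of the two, by 2.9 kcal/mol. In a conductor-like polarizable continuum model of acetonitrile the reaction energy of the 4-(methoxycarbonyl)phenyl member is -93.4 kcal/mol and that of the dimethoxymethyl member -94.8 kcal/mol; the two differ by 1.4 kcal/mol, with the dimethoxymethyl member the lower. On paper, the dimethoxymethyl member's reaction forwards and the 4-(methoxycarbonyl)phenyl member's backwards add up to an exchange, whose energy is the dimethoxymethyl member's reaction energy less the 4-(methoxycarbonyl)phenyl member's. The shifts from the gas phase to the conductor-like model of acetonitrile are +0.3 kcal/mol (the 4-(methoxycarbonyl)phenyl member) and +1.8 kcal/mol (the dimethoxymethyl member); that takes the difference from -2.9 kcal/mol to -1.4 kcal/mol: a change of 1.5 kcal/mol. From 187 reactions of this class 175 pairs were formed and counted: a pair's difference changes by a median of 0.3 kcal/mol, against 1.0 kcal/mol for a reaction energy alone, both as sizes; in eight pairs out of ten the change is 0.6 kcal/mol or less; for the 99 pairs that can be ranked in the gas phase, the ranking in the conductor-like model of acetonitrile is the same in 87, reversed in none and too close to call in 12; that count includes this pair. In the case of one more pair from this class, take the difference in the conductor-like model of acetonitrile to be its value in the gas phase: within 0.6 kcal/mol of that value eight times out of ten; of the 99 ranked pairs the ranking survives in 87; single reaction energies are shifted at least twice as much, 1.0 kcal/mol against 0.3 kcal/mol in the median; whether the continuum model is right in itself, these counts do not say. For this pair the rule is off by 1.5 kcal/mol, a miss outside the 0.6 kcal/mol that covers eight pairs in ten; and the dimethoxymethyl member keeps the lower reaction energy from the gas phase to the conductor-like model of acetonitrile.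

How often such an estimate holds was counted on some computed cases of the class; for further cases it may hold less often.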